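`C[C:2](=[O:6])/[CH:4]=[CH:7]/C(F)(F)F.CN(C)[CH:9]=[CH2:5]`

The bonds to make are C7-C5 and O6-C9, and the reaction as drawn is `C[C:2](=[O:6])/[CH:4]=[CH:7]/C(F)(F)F.CN(C)[CH:9]=[CH2:5]>>CN(C)[C@@H:9]1[O:6][C:2](C)=[CH:4][C@@H:7](C(F)(F)F)[CH2:5]1`. The ketone has O6 and a methyl group on C2, and the trifluoromethyl group on C7. The other molecule has the dimethylamino group on C9, and C5 is its methylene end. The product is a ring of six atoms: O6, C2, C4, C7, C5 and C9. Nothing in the drawing breaks outright. C2-O6 drops to a single bond, C7-C4 drops to a single bond, C5-C9 drops to a single bond, and C4-C2 rises to a double bond. The step drawn here, read from left to right, is a hetero-Diels-Alder reaction of a heterodiene with an alkene.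

The saddle point in this calculation is exo, with dimethylamino as the reference group, and there the reacting atoms form a ring of six atoms. It was optimised at B3LYP-D3(BJ)/def2-SVP, as were the minima on both sides. The other levels are single points on those geometries. Anyone planning this reaction has two questions. How high is the barrier? And how far do the numbers differ from level to level?

Unless something else is named, an energy here is an electronic energy at B3LYP-D3(BJ)/def2-SVP in the gas phase and a barrier is counted from the separated molecules. Starting from the optimised structures, the calculation gives a 3.8 kcal/mol barrier above the separated molecules, in electronic energy at B3LYP-D3(BJ)/def2-SVP in the gas phase. A different basis set comes next, with a 3.8 kcal/mol barrier above the separated molecules, in electronic energy at B3LYP-D3(BJ)/6-31G(d)//B3LYP-D3(BJ)/def2-SVP in the gas phase. The last level has another functional and another basis set, and there the calculation finds a 5.9 kcal/mol barrier above the separated molecules, in electronic energy at PBE0-D3(BJ)/def2-TZVP//B3LYP-D3(BJ)/def2-SVP in the gas phase.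

Now the product side. The starting level gives a -34.7 kcal/mol reaction energy between the separate, relaxed molecules of the two sides, in electronic energy at B3LYP-D3(BJ)/def2-SVP in the gas phase. The next entry is a -34.7 kcal/mol reaction energy between the separate, relaxed molecules of the two sides, in electronic energy at B3LYP-D3(BJ)/6-31G(d)//B3LYP-D3(BJ)/def2-SVP in the gas phase. The last entry is a -36.6 kcal/mol reaction energy between the separate, relaxed molecules of the two sides, in electronic energy at PBE0-D3(BJ)/def2-TZVP//B3LYP-D3(BJ)/def2-SVP in the gas phase.

Back to the barrier, in the same order of levels. Going from B3LYP-D3(BJ)/def2-SVP to B3LYP-D3(BJ)/6-31G(d)//B3LYP-D3(BJ)/def2-SVP, in electronic energy in the gas phase, moves the barrier, counted from the separated molecules, by 0.0 kcal/mol: the two values count as about the same. Then, going from B3LYP-D3(BJ)/def2-SVP to PBE0-D3(BJ)/def2-TZVP//B3LYP-D3(BJ)/def2-SVP, in electronic energy in the gas phase, raises the barrier, counted from the separated molecules, by 2.1 kcal/mol.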